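`c1(cc(c(c(OC)c1)OC)OC)N(C(=O)C(C)C)Cc1[c:6]c(OC[CH:4]=[CH2:1])c(cc1)OC`

How close do C1 and C6 have to come before this ring shuts, and what does the closure cost? Let us put the step on the board: `c1(cc(c(c(OC)c1)OC)OC)N(C(=O)C(C)C)Cc1[c:6]c(OC[CH:4]=[CH2:1])c(cc1)OC>>COc1c(cc(cc1OC)N(Cc1ccc(OC)c2[c:6]1[CH2:1][CH:4]CO2)C(=O)C(C)C)OC`. The drawing shows a six-membered ring closure by an aryl radical on an allyl group.

We begin by reading the drawing. In the reactant, C6 is the ring carbon that carries the radical. C1 is the terminal methylene of the allyl group, joined through C4 and a further methylene to the ether oxygen on a neighbouring ring carbon. On the other side of C6 stands the ring carbon bearing the methylene of the amide nitrogen. The amide and the trimethoxyphenyl ring hold none of the labelled atoms.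

One bond has to form, C1-C6, and no bond breaks as drawn. C1-C4 turns into a single bond. In the product the radical centre is C4, which carries one hydrogen in both drawings.

We have two questions for the transition state. How long is the forming bond there? And how much has the alkene bond stretched? The optimised structure has C1-C6 of length 2.31 Å in the transition structure, along with a C1-C4 distance of 1.34 Å at the saddle. Beside that picture we place C1-C4 at 1.32 Å at the path's reactant end. The product side of the board carries C1-C6 measuring 1.52 Å in the path's last minimum, along with C1-C4 of length 1.48 Å at the path's product end.

Now for the energies: barriers count from the minimum on the reactant side, as gas-phase free energy (low modes after Grimme, at 298 K and 1 atm). The neural network potential OrbMol v2 produced the coordinates and energies. How high is the climb to this transition state? The computation shows a 6.5 kcal/mol barrier. And where does the step finish? For the whole closure we find a reaction energy of -37.0 kcal/mol, from the first minimum to the last. The barrier comes from one starting conformer. The potential imitates ωB97M-V in def2-TZVPD.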